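The bonds to be made and broken are read off the labelled reaction `[CH3:9][OH:6].C/[N:7]=[CH:1]/c1ccc(F)cc1>>[CH2:9]=[O:6].C[NH:7][CH2:1]c1ccc(F)cc1`. The step drawn here, read from left to right, is an uncatalysed transfer of two hydrogens from an alcohol to an imine. H9-C1 and H6-N7 are the two bonds that form; H9-C9 and O6-H6 are the two that break. The alcohol is methanol, `[CH3:9][OH:6]`: C9 carries three hydrogens, H9 among them, and is joined to O6, which carries H6. The methanol carbon C9 bears hydrogens alone besides O6, and O6 bears H6 alone besides C9. The imine is `C/[N:7]=[CH:1]/c1ccc(F)cc1`. Its C1-N7 double bond has a methyl group on N7, and C1 carries one hydrogen and an aryl ring. That ring is a phenyl ring with a fluorine atom para to C1. The reacting carbon of the imine thus stands directly next to the ring, and the reacting nitrogen directly next to the methyl carbon. H9 moves from C9 to C1, so H9-C9 breaks and H9-C1 forms. H6 moves from O6 to N7, so O6-H6 breaks and H6-N7 forms. One hydrogen therefore travels from carbon to carbon, the other from oxygen to nitrogen. Methanol gives up both, and the imine takes up both. On the alcohol side, C9-O6 rises to a double bond, and the product there is formaldehyde, `[CH2:9]=[O:6]`, with two hydrogens on C9 and none on O6. On the imine side, C1-N7 drops to a single bond, and the product there is the secondary amine `C[NH:7][CH2:1]c1ccc(F)cc1`. In that amine C1 carries two hydrogens, the former H9 among them, together with the aryl ring, and N7 carries the former H6, the methyl group and C1. The fluorine atom stays on its ring carbon and the methyl group stays on N7, and the bonds to both stand outside the list of those that change. Six atoms carry all the changes of this step: H9, H6, C1, C9, N7 and O6. Two neutral molecules enter on the left, and two neutral molecules stand on the right. How far a bond has come means the share that it has made of its change in Wiberg bond order between the path's two ends; energies are electronic, at B3LYP-D3(BJ)/def2-SVP, in the gas phase, counted from the complex of the two partners. The step has a barrier of 35.5 kcal/mol and a reaction energy of +9.2 kcal/mol. At the saddle point H9-C1 measures 1.52 Å (bond order 0.34), H6-N7 measures 1.09 Å (bond order 0.68), H9-C9 measures 1.30 Å (bond order 0.57) and O6-H6 measures 1.48 Å (bond order 0.21). The 76 steps of its class, computed alike, have a median of 52% for how far the four forming and breaking bonds have come at the saddle point, and eight of ten lie between 49% and 56%; here it is 56% on the mean: this step lies at the upper edge of that span, within a point of its end. Of these steps the half with a reaction energy of +3.8 kcal/mol or under has its saddle points at a median of 50%, the other half at 54%: in this class the bonds have come less far at the saddle points of the less uphill steps; this step is of the more uphill half. Three classes computed alike, in the order of their median reaction energies, each with that median and with the median of how far the bonds have come at its saddle points: a 1,3-dipolar cycloaddition of a nitrile imine to a carbonyl group, 54 steps: -42.9 kcal/mol, 26%; a transfer of two hydrogens from an amine borane to a carbonyl group, 151 steps: -16.4 kcal/mol, 38%; this step's class, 76 steps: +3.8 kcal/mol, 52%. A next step of this step's class has 4 points to allow for around the class's median: eight of ten or more of its steps keep within that; less far the less uphill that next step is.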